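Which bonds have to be made and broken in the step `C[C:7]#[N+:6][S-:8].C/[CH:9]=[N:2]/c1ccc(Cl)cc1>>C[C:7]1=[N:6][S:8][C@H:9](C)[N:2]1c1ccc(Cl)cc1`, and what stands at the reacting atoms?

Two bonds have to be made, C7-N2 and S8-C9, and no bond breaks outright: N2-C9 drops to a single bond, and C7-N6 is drawn as a triple bond on the left and as a double bond on the right. The step drawn here, read from left to right, is a 1,3-dipolar cycloaddition of a nitrile sulfide to an imine.

The left side holds two molecules. In the nitrile sulfide, C7 carries a methyl group, N6 bears a formal positive charge and S8 bears a formal negative charge. In the imine, C9 carries a methyl group and a hydrogen, and N2 carries a phenyl ring with a chlorine para to the nitrogen. The imine double bond is drawn with the methyl group and the aryl ring on opposite sides. The right side holds one molecule, a neutral five-membered ring made of one sulfur, two nitrogens and two carbons. The formal charges of the left side are gone there. C9, now bonded to S8, is a stereocentre, drawn in one configuration. N2 is now bonded to C7 as well as to C9 and to its aryl ring.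

The two reaction energies told here are taken between the separate, relaxed molecules of the two sides, as the product side's energy less the reactant side's; everything here is at B3LYP-D3(BJ)/def2-SVP in the gas phase, the geometries and harmonic frequencies too; throughout this class two molecules become one. In electronic energy the reaction energy is -39.0 kcal/mol, with zero-point energy -35.2 kcal/mol: this step's correction comes to +3.8 kcal/mol. The correction is a change in zero-point energy, the energy that every vibration keeps even at absolute zero: two molecules end as one, so free motion has turned into further vibrations, and the product side holds more zero-point energy. Over 22,029 computed steps of every class in which two molecules become one (up to 28 non-hydrogen atoms), the median correction is +4.5 kcal/mol, four in five from +3.4 kcal/mol to +5.6 kcal/mol; for a step whose class is not counted, that gives: electronic reaction energy plus 4.5 kcal/mol, margin 1.1 kcal/mol. That margin comes from the classes counted, most of them cycloadditions, and holds less often outside them. The 69 steps counted for this class have their median correction at +3.9 kcal/mol, and four in five of the corrections lie between +3.4 kcal/mol and +4.7 kcal/mol; this step's own correction lies inside that range. The reaction energy with zero-point energy of a further step of this class is estimated by its electronic reaction energy plus 3.9 kcal/mol, the margin being 0.8 kcal/mol (how far that range reaches from its median); neither margin says how accurate a reaction energy is at this level: each measures the spread of the correction. Worked on this step, the rule by the count of molecules gives -34.5 kcal/mol; computed: -35.2 kcal/mol; 0.7 kcal/mol apart, inside the count's margin of 1.1 kcal/mol. The class's rule yields -39.0 kcal/mol plus 3.9 kcal/mol, that is -35.1 kcal/mol, and leaves 0.1 kcal/mol to the computed -35.2 kcal/mol: inside the class's margin of 0.8 kcal/mol; the nearer estimate is the class's.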